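Student: What happens to the bonds in `C=[C:5]([NH:7][NH:8]N)[CH3:4]>>[CH4:4].C=[C-:5]/[NH+:7]=[N:8]/N`?

Tutor: Begin with what the drawing places around the reacting atoms. The reactant `C=[C:5]([CH3:4])[NH:7][NH:8]N` is an open chain: C5 carries a methyl group, whose carbon is C4, and a methylene end through a carbon-carbon double bond, and its third neighbour is N7. N7 holds one hydrogen and links to N8, and N8 holds the hydrogen H8 and a terminal amino group. Sorted by what happens to the bonds, this step stands with steps that start from one molecule, from a public data set, recomputed at one level, in which likewise a carbon-hydrogen bond forms, a carbon-carbon bond breaks, a hydrogen-nitrogen bond breaks and a nitrogen-nitrogen single bond becomes a double bond. In the steps of one class the same bonds change and the same ones share an atom; the members have at most 10 non-hydrogen atoms.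

Here the hydrogen that changes partner is H8, and the carbon that receives it is the methyl carbon C4. The reacting atoms are C4, C5, N7, N8 and H8, and at the saddle point they form a ring of five. The N8-H8 bond breaks and the C4-H8 bond forms, and in the same step the C4-C5 bond breaks. One molecule gives two. C4, now bearing the former H8, is the carbon of methane, `C`. In the other product, `C=[C-:5]/[NH+:7]=[N:8]/N`, N7-N8 rises to a double bond, N7 now bears a formal positive charge, and C5, with its methyl group gone, bears a formal negative charge.

In this class one molecule passes through the saddle point; level, geometries and harmonic frequencies: B3LYP-D3(BJ)/def2-SVP, gas phase; both barriers count from the minimum at the reactant end of the path. At absolute zero the vibrations still hold energy, the zero-point energy; its change up to the saddle point corrects the electronic barrier. With zero-point energy the barrier of this step reads 80.5 kcal/mol, in electronic energy 87.6 kcal/mol: they differ by the correction, -7.1 kcal/mol. In the 51 steps counted for this class the median correction is -5.3 kcal/mol, four in five from -6.0 kcal/mol to -4.7 kcal/mol; this step's correction lies under that range. On a further step of the class take 5.3 kcal/mol off the electronic barrier and keep a margin of 0.7 kcal/mol: that held in at least four of five counted steps. On this step the rule predicts 82.3 kcal/mol, the calculation finds 80.5 kcal/mol, 1.8 kcal/mol away, outside the margin.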